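How does the oxygen get from this peracid onto the alkene, and how high is the barrier on the way?

Let us take it slowly and start with what the drawing shows: `C[C:6](C)=[CH2:3].FC(F)(F)[C:10](=[O:5])[O:1][OH:4]>>C[C:6]1(C)[CH2:3][O:4]1.FC(F)(F)[C:10]([OH:5])=[O:1]`. In the alkene, C6 carries two methyl groups, while C3 is a methylene end with none. C3 and C6 are joined by the double bond. In the peracid, O4 carries H4 and is joined to O1. O1 sits on C10, which also carries the doubly bonded O5 and the trifluoromethyl group. Now compare the two sides. C3-O4 and C6-O4 form, H4-O5 forms, and O4-H4 and O4-O1 break. C3-C6 drops to a single bond, C10-O5 drops to a single bond, and O1-C10 rises to a double bond. The first product on the right holds a three-membered ring.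

As drawn, from left to right, this step is an epoxidation of an alkene by a peracid (the Prilezhaev reaction).

From the structures one would expect the trifluoromethyl group to make the peracid a strongly electrophilic oxygen donor. One would also expect the two methyl groups on C6 to make the alkene electron rich. The forecaster reasoned that both factors would push the barrier down. The forecaster reasoned that a weak oxygen-oxygen bond would be traded for two carbon-oxygen bonds. It concluded that the step would be strongly exothermic and that the transition state would lie early. The forecaster expected the oxygen to reach the less cationic C3 first. The forecaster reasoned that H4 would stay on O4 at the transition state. The forecaster pictured the shift of H4 to O5 as coming once the oxygen had largely transferred. It concluded that the path would run in two stages, with oxygen transfer first and the hydrogen relay second.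

Now to the calculation. What follows is electronic energy at B3LYP-D3(BJ)/def2-SVP in the gas phase wherever nothing else is named, with each barrier counted from the complex of the two partners. By bond order is meant the Wiberg bond order in the IAO basis, by charge the IAO charge.

Begin at O4, with its contacts to C3, C6, O1 and H4, and take H4 with its contact to O5. 24% into the stretch of the path in which the bonds change, the electronic energy at B3LYP-D3(BJ)/def2-SVP in the gas phase stands at 12.3 kcal/mol above the complex of the two partners; C3-O4 is 2.17 Å long (bond order 0.24), C6-O4 is 2.26 Å long (0.17), H4-O5 is 1.76 Å long (0.10), O4-H4 is 0.99 Å long (0.76), O4-O1 is 1.74 Å long (0.61).

Where does the transition state lie? The transition state comes at 28% of the stretch of the path in which the bonds change. The climb to it comes out as a barrier in electronic energy above the complex of the two partners at B3LYP-D3(BJ)/def2-SVP in the gas phase that comes to 12.4 kcal/mol. A second level gives a barrier in electronic energy above the complex of the two partners at ωB97M-V/def2-TZVP//B3LYP-D3(BJ)/def2-SVP in the gas phase that comes to 20.4 kcal/mol. On the height of the climb, the blind forecast of 10.0 kcal/mol for the barrier in electronic energy above the complex of the two partners at B3LYP-D3(BJ)/def2-SVP in the gas phase was 2.4 kcal/mol too low. For the place of the saddle point, the blind forecast that the transition state would be early holds: judged by how far the bond changes have come, the transition state is early.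

Do the bonds change together or one after the other? O4-O1 is half changed at 34% of the stretch of the path in which the bonds change; C3-O4 is half changed at 43% of that stretch; C6-O4 is half changed at 57% of that stretch. For the hydrogen, H4-O5 is half changed at 89% of that stretch, and O4-H4 is half changed at 90% of that stretch. Along the path H4-O5 and O4-H4 change together. Along the path O4-H4 lags behind O4-O1. The blind forecast that C3-O4 would change before O4-H4 along the path holds: along the path O4-H4 lags behind C3-O4. The forecast that the path would run in two stages does not hold: the path runs in one stage.

Now look at H4, between O4 and O5. 99% into the stretch of the path in which the bonds change, the electronic energy at B3LYP-D3(BJ)/def2-SVP in the gas phase stands at 38.1 kcal/mol below the complex of the two partners; C3-O4 is 1.44 Å long (bond order 0.93), C6-O4 is 1.60 Å long (0.80), H4-O5 is 1.11 Å long (0.62), O4-H4 is 1.53 Å long (0.22), O4-O1 is 2.40 Å long (0.01).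

At 99% of that stretch the path is not yet at its end: the energy there lies 23.2 kcal/mol above the minimum at the product end of the path. The step comes with a -61.3 kcal/mol reaction energy in electronic energy between the minima at the two ends of the path at B3LYP-D3(BJ)/def2-SVP in the gas phase.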